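In `C[N+:4](=[CH2:8])[N-:3]C(=O)C(F)(F)F.c1cc([C:9]#[CH:7])ccn1>>C[N:4]1[CH2:8][C:9](c2ccncc2)=[CH:7][N:3]1C(=O)C(F)(F)F`, N3 bears the trifluoroacetyl group and a formal negative charge, N4 bears a methyl group and a formal positive charge, and C8 is a methylene end double-bonded to N4. On the other partner, C9 carries the pyridine ring and C7, the terminal carbon, carries a hydrogen. The bonds C8-C9 and N3-C7 form, C8-N4 drops to a single bond, and C9-C7, triple as drawn, drops to a double bond. The product `CN1CC(c2ccncc2)=CN1C(=O)C(F)(F)F` holds a five-membered ring. The step drawn here, read from left to right, is a 1,3-dipolar cycloaddition of an azomethine imine to an alkyne.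

The forecaster reasoned that the trifluoroacetyl group and the pyridine ring would both withdraw electron density. It reasoned that neither partner would be strongly donating, so the interaction should be only weakly polarised. It expected the barrier to sit in a normal range, with some relief from the terminal alkyne. The forecaster reasoned that the step would trade one alkyne pi bond and the delocalised dipole for two new sigma bonds and a conjugated ring. It expected a downhill step, with the acyl group on the dipole tempering the release.

Unless something else is named, an energy here is an electronic energy at ωB97M-V/def2-TZVP on geometries from B3LYP-D3(BJ)/def2-SVP in the gas phase and a barrier is counted from the separated molecules. The saddle point then stands at a barrier of 12.1 kcal/mol above the separated molecules, in electronic energy at ωB97M-V/def2-TZVP//B3LYP-D3(BJ)/def2-SVP in the gas phase. The blind forecast of 17.0 kcal/mol for the barrier in electronic energy above the separated molecules at ωB97M-V/def2-TZVP//B3LYP-D3(BJ)/def2-SVP in the gas phase lies 4.9 kcal/mol over the calculated value.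

Zero-point energy is the vibrational energy that a molecule keeps even in its lowest state. With this term included, the calculation has a barrier of 12.9 kcal/mol above the separated molecules, in electronic energy with zero-point energy at ωB97M-V/def2-TZVP//B3LYP-D3(BJ)/def2-SVP in the gas phase. The enthalpy counterpart is a barrier of 12.7 kcal/mol above the separated molecules, in enthalpy at ωB97M-V/def2-TZVP//B3LYP-D3(BJ)/def2-SVP in the gas phase. The next kind of energy brings a barrier of 25.2 kcal/mol above the separated molecules, in free energy (harmonic, 1 atm) at ωB97M-V/def2-TZVP//B3LYP-D3(BJ)/def2-SVP in the gas phase. A different treatment of the low modes yields a barrier of 26.5 kcal/mol above the separated molecules, in free energy (low modes after Grimme, 1 atm) at ωB97M-V/def2-TZVP//B3LYP-D3(BJ)/def2-SVP in the gas phase. For the other standard state the calculation has a barrier of 23.3 kcal/mol above the separated molecules, in free energy (harmonic, 1 M) at ωB97M-V/def2-TZVP//B3LYP-D3(BJ)/def2-SVP in the gas phase. The same standard state with the low-mode treatment gives a barrier of 24.6 kcal/mol above the separated molecules, in free energy (low modes after Grimme, 1 M) at ωB97M-V/def2-TZVP//B3LYP-D3(BJ)/def2-SVP in the gas phase.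

The zero of the count can also be placed at the complex that the two partners form. That starting point yields a barrier of 14.2 kcal/mol above the complex of the two partners, in electronic energy at ωB97M-V/def2-TZVP//B3LYP-D3(BJ)/def2-SVP in the gas phase. The same saddle point also shows a barrier of 17.0 kcal/mol above the complex of the two partners, in free energy (harmonic, 1 M) at ωB97M-V/def2-TZVP//B3LYP-D3(BJ)/def2-SVP in the gas phase. Counted from the complex of the two partners the barrier in electronic energy at B3LYP-D3(BJ)/def2-SVP in the gas phase is 4.6 kcal/mol higher than counted from the separated molecules. One caution: in a basis of this size each partner borrows the other's basis functions once the two are close, which lowers the complex and the transition state by a few kcal/mol against the separated molecules (basis-set superposition).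

As to where the step leads, the blind forecast of -48.0 kcal/mol for the reaction energy in electronic energy between the separate, relaxed molecules of the two sides at ωB97M-V/def2-TZVP//B3LYP-D3(BJ)/def2-SVP in the gas phase lies 11.1 kcal/mol over the calculated value. The calculation gives a -59.1 kcal/mol reaction energy between the separate, relaxed molecules of the two sides, in electronic energy at ωB97M-V/def2-TZVP//B3LYP-D3(BJ)/def2-SVP in the gas phase. The path has a -57.0 kcal/mol reaction energy between the minima at the two ends of the path, in electronic energy at ωB97M-V/def2-TZVP//B3LYP-D3(BJ)/def2-SVP in the gas phase. The step also shows a -57.7 kcal/mol reaction energy between the minima at the two ends of the path, in electronic energy at B3LYP-D3(BJ)/def2-SVP in the gas phase.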